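`[H]/N=[C:7](/C)[NH2:9].N/[CH:5]=[CH:4]\N`

Two bonds have to be made, C7-C5 and N9-C4, and one has to be given up: C7-N9 breaks. The partners are `[H]/N=[C:7](/C)[NH2:9]`, where the amino nitrogen N9 sits on the imine carbon C7, and `N/[CH:5]=[CH:4]\N`, whose two alkene carbons C4 and C5 each carry an amino group. In the product `[H]/N=[C:7](/C)[C@H:5](N)[CH:4](N)[NH2:9]` the alkene carbons stand between C7 and N9, and C4-C5 drops to a single bond.

What shape does the saddle point take? C7, N9, C4 and C5 are the only atoms whose bonds change, and at the transition state these reacting atoms form a ring of four atoms. Its geometry was optimised at B3LYP-D3(BJ)/def2-SVP in the gas phase, as were the minima on both sides.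

How high does this saddle point lie? A convention comes ahead of any answer: barriers are counted from the separated molecules; unless something else is named they are given in electronic energy, in the gas phase, at B3LYP-D3(BJ)/def2-SVP. The level of the geometry itself yields a barrier of 50.9 kcal/mol in electronic energy above the separated molecules at B3LYP-D3(BJ)/def2-SVP in the gas phase.

What do the other levels give as single points on these same geometries? Taking away the empirical correction while keeping the basis set leaves a barrier of 58.5 kcal/mol in electronic energy above the separated molecules at B3LYP/def2-SVP//B3LYP-D3(BJ)/def2-SVP in the gas phase. With another name and another basis set, the calculation finds a barrier of 54.8 kcal/mol in electronic energy above the separated molecules at M06-2X/def2-TZVP//B3LYP-D3(BJ)/def2-SVP in the gas phase. The remaining single points return a barrier of 53.7 kcal/mol in electronic energy above the separated molecules at ωB97M-V/def2-TZVP//B3LYP-D3(BJ)/def2-SVP in the gas phase.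

By how much does each of these stand apart from the value at the geometry's own level? The levels are taken in the same order. Going from B3LYP-D3(BJ)/def2-SVP to B3LYP/def2-SVP//B3LYP-D3(BJ)/def2-SVP, in electronic energy in the gas phase, raises the barrier, counted from the separated molecules, by 7.6 kcal/mol. Going from B3LYP-D3(BJ)/def2-SVP to M06-2X/def2-TZVP//B3LYP-D3(BJ)/def2-SVP, in electronic energy in the gas phase, raises the barrier, counted from the separated molecules, by 4.0 kcal/mol. Going from B3LYP-D3(BJ)/def2-SVP to ωB97M-V/def2-TZVP//B3LYP-D3(BJ)/def2-SVP, in electronic energy in the gas phase, raises the barrier, counted from the separated molecules, by 2.8 kcal/mol.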